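Let us start where the forecaster started, with nothing on the board but the two structures. The forecaster thought at once of a ring opening in which a single ring bond has to go. We draw the reactant `[O:6]=[c:5]1[o:4][cH:1][cH:10][cH:9][cH:2]1` on the left and the open chain `[O:6]=[C:5]=[CH:2]/[CH:9]=[CH:10]\[CH:1]=[O:4]` on the right.

What can we read off the drawing ourselves? The ring has six atoms. C5 carries the outer oxygen O6 and is joined inside the ring to O4 and to C2. The bond C5-O4 breaks, and no new bond closes anywhere. In the product C5 is doubly bonded to O6 and to C2, and O4 sits at the other end of the chain as the oxygen of an aldehyde on C1. Between them runs the chain from C2 through C9 and C10 to C1.

Now the forecaster's reasoning. The forecaster reasoned that the ring oxygen shares its electrons with the carbonyl group, so that the ring bond should be stronger than an ordinary ether bond. It reasoned that opening the ring would give up the stabilisation of the cyclic conjugated ester, and that the ketene end would be a costly group to make. The forecaster concluded that the step should cost energy overall. From that cost it expected a transition state lying toward the product side. The forecaster argued that the bond would have to be stretched a good way before the new carbonyl groups could pay anything back. On the barrier, the forecaster judged that it should lie above that of a pyran without the carbonyl group, yet that it should stay below the cost of simply tearing a single bond apart.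

We turn to the calculation, geometry before anything else. It gives a C5-O4 distance of 1.41 Å at the reactant end of the path, and then a C5-O4 distance of 3.32 Å at the transition state. To speak of how the electrons have moved we need a convention: by bond order is meant the Wiberg bond order in the IAO basis, by charge the IAO charge, at B3LYP-D3(BJ)/def2-SVP. With that in hand, the calculation gives a C5-O4 bond order of 0.00 at the transition state, and C5-O4 has made 102% of its change in bond order. At the ketene end we find a C5-C2 bond order of 1.63 and an O6-C5 bond order of 2.09. At the aldehyde end we find an O4-C1 bond order of 1.94 and a C1-C10 bond order of 0.99. In the middle of the chain stand a C9-C2 bond order of 1.10 and a C10-C9 bond order of 1.83. The charges on the two atoms that part are worth writing down as well. For C5 the calculation gives 0.48 e on C5 at the reactant end of the path and 0.44 e on C5 at the transition state. For O4 it gives -0.27 e on O4 at the reactant end of the path and -0.35 e on O4 at the transition state.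

How high is the climb? A word on bookkeeping before we write an energy on the board: energies are given in electronic energy at M06-2X/def2-TZVP//B3LYP-D3(BJ)/def2-SVP in the gas phase, unless something else is named, and a barrier is counted from the minimum at the reactant end of the path. The calculation gives a barrier of 37.8 kcal/mol in electronic energy above the minimum at the reactant end of the path at M06-2X/def2-TZVP//B3LYP-D3(BJ)/def2-SVP in the gas phase. For the whole step it gives a reaction energy of 30.9 kcal/mol in electronic energy between the minima at the two ends of the path at M06-2X/def2-TZVP//B3LYP-D3(BJ)/def2-SVP in the gas phase. We also ask how the choice of functional shows on the same structure, and on this one geometry the barrier in electronic energy above the minimum at the reactant end of the path in the gas phase comes to 39.2 kcal/mol at B3LYP-D3(BJ)/def2-SVP, 36.8 kcal/mol at ωB97M-V/def2-TZVP and 37.8 kcal/mol at M06-2X/def2-TZVP.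

That leaves the guesses, one at a time. On the height of the climb, the blind forecast of 36.0 kcal/mol for the barrier in electronic energy above the minimum at the reactant end of the path at M06-2X/def2-TZVP//B3LYP-D3(BJ)/def2-SVP in the gas phase came out 1.8 kcal/mol too low, which counts as a hit. On where the transition state lies along the path, the blind forecast that the transition state would be late holds: the transition state is late. On the breaking bond itself, the blind forecast of 2.05 Å for C5-O4 at the transition state came out 1.27 Å too short.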